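Question: for the addition of `[H]/N=C(\C)N` to `C=COC`, which bonds change in the step, and how does its barrier move when the level of theory is changed on fixed geometries?

Answer. Start with the labelled structures, `[H]/[N:8]=[C:7](\C)[NH2:6].CO[CH:9]=[CH2:4]>>[H]/[N:6]=[C:7](\C)[NH:8][CH:9](OC)[CH3:4]`. In the amidine `[H]/[N:8]=[C:7](\C)[NH2:6]`, the carbon C7 carries a methyl group and two nitrogen atoms. N8 is the imine nitrogen, drawn with a double bond to C7 and bearing one hydrogen. N6 is the amino nitrogen, and H6 is one of its two hydrogens. In the alkene `CO[CH:9]=[CH2:4]`, C9 carries the methoxy group and C4 is the unsubstituted methylene end.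

The product `[H]/[N:6]=[C:7](\C)[NH:8][CH:9](OC)[CH3:4]` shows what has to happen. C9-N8 forms and C4-H6 forms, while N6-H6 breaks. In the amidine part, C7-N6 rises to a double bond and C7-N8 drops to a single bond. In the alkene part, C9-C4 drops to a single bond. The imine nitrogen thus ends up attached to the carbon that bears the methoxy group, and the methylene end becomes a methyl group. At the saddle point the reacting atoms C4, H6, N6, C7, N8 and C9 form a ring of six atoms.

The saddle point and the minima on both sides were optimised at B3LYP-D3(BJ)/def2-SVP in the gas phase; every other level is a single point on those geometries. How high is the barrier at each level? By how much, and in which direction, does each of the other levels move it? As a convention, what follows is electronic energy at B3LYP-D3(BJ)/def2-SVP in the gas phase wherever nothing else is named, with each barrier counted from the separated molecules.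

The calculation gives the barriers as follows: with the saddle point and the minima on both sides kept as optimised at B3LYP-D3(BJ)/def2-SVP, the barrier in electronic energy above the separated molecules in the gas phase comes to 31.5 kcal/mol at B3LYP/def2-SVP, 33.5 kcal/mol at M06-2X/def2-TZVP, 33.4 kcal/mol at ωB97M-V/def2-TZVP and 26.1 kcal/mol at B3LYP-D3(BJ)/def2-SVP.

Now the shifts against the level of the geometries, one functional after another. For the same functional taken alone, going from B3LYP-D3(BJ)/def2-SVP to B3LYP/def2-SVP//B3LYP-D3(BJ)/def2-SVP, in electronic energy in the gas phase, raises the barrier, counted from the separated molecules, by 5.4 kcal/mol. For the next functional, going from B3LYP-D3(BJ)/def2-SVP to M06-2X/def2-TZVP//B3LYP-D3(BJ)/def2-SVP, in electronic energy in the gas phase, raises the barrier, counted from the separated molecules, by 7.3 kcal/mol. For the remaining one, going from B3LYP-D3(BJ)/def2-SVP to ωB97M-V/def2-TZVP//B3LYP-D3(BJ)/def2-SVP, in electronic energy in the gas phase, raises the barrier, counted from the separated molecules, by 7.3 kcal/mol.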